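Exam question: in `[CH2:9]=[C:4](/[CH:3]=[CH:1]\[CH:8]=[CH:10]/[CH3:11])c1ccccc1Cl`, does the hydrogen H11 on the methyl carbon C11 move to C3 or to C9, and what barrier does each move have?

Answer: begin with the chain. C11 is the methyl carbon at one end, joined to C10. From there the chain runs through C8, C1, C3 and C4 to the methylene carbon C9. The double bonds are C10-C8, C1-C3 and C4-C9, and the chlorophenyl ring stands on C4.

Two paths open from this structure, and both break H11-C11. The one-five hydrogen shift carries H11 to C3. H11-C3 forms, C11-C10 rises to a double bond, C8-C1 rises to a double bond, C10-C8 drops to a single bond and C1-C3 drops to a single bond. Its product is `[CH2:11]=[CH:10]/[CH:8]=[CH:1]\[CH2:3]C(=C)c1ccccc1Cl`. The one-seven hydrogen shift carries H11 to C9 instead. H11-C9 forms, C11-C10, C8-C1 and C3-C4 each rise to a double bond, and C10-C8, C1-C3 and C4-C9 each drop to a single bond. Its product is `C=C/C=C\C=C(/C)c1ccccc1Cl`.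

Three questions stay open. How far has each new bond come at its transition state? What barrier does each path have? What sets the two transition states apart?

Now the transition states. Charges are IAO charges and bond orders are Wiberg bond orders in the IAO basis, at B3LYP-D3(BJ)/def2-SVP. Take C3 as the receiving carbon: H11-C3 has covered 47% of the way to its product bond order at the transition state of the one-five hydrogen shift to Z-alkene path. For the bond being given up on this path, at the transition state of the one-five hydrogen shift to Z-alkene path, H11-C11 and H11-C3 are about equally far along. Turning to C9 as the receiving carbon, H11-C9 has covered 48% of the way to its product bond order at the transition state of the one-seven hydrogen shift to EZ-alkenes path. For the bond being given up there, at the transition state of the one-seven hydrogen shift to EZ-alkenes path, H11-C11 and H11-C9 are about equally far along. The transition state is central in both paths.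

Next come the barriers, both counted from the one starting structure. Energies are given in electronic energy at ωB97M-V/def2-TZVP//B3LYP-D3(BJ)/def2-SVP in the gas phase, unless something else is named, and a barrier is counted from the reactant at its lowest located minimum. Setting the two paths side by side, going from the one-five hydrogen shift to Z-alkene path to the one-seven hydrogen shift to EZ-alkenes path lowers the barrier in electronic energy above the reactant at its lowest located minimum at ωB97M-V/def2-TZVP//B3LYP-D3(BJ)/def2-SVP in the gas phase by 15.1 kcal/mol, from 41.4 kcal/mol to 26.3 kcal/mol. The one-seven hydrogen shift to EZ-alkenes path is favoured over the one-five hydrogen shift to Z-alkene path, of the paths computed.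

What separates the transition states? At the migrating hydrogen and the carbon it leaves, the two paths are about the same in the share of its change in bond order that H11-C11 has made, the charge on H11 and the charge on C11, all at the transition state. The differences lie in what each path builds. In `[CH2:11]=[CH:10]/[CH:8]=[CH:1]\[CH2:3]C(=C)c1ccccc1Cl`, C3 carries two hydrogens and separates the double bond at C4 from the two double bonds of the stretch from C1 to C11. In `[CH2:11]=[CH:10]/[CH:8]=[CH:1]\[CH:3]=[C:4](/[CH3:9])c1ccccc1Cl`, three double bonds run unbroken from C4 to C11. Comparing the two sides of each path, the reaction energy in electronic energy between the separate, relaxed molecules of the two sides at ωB97M-V/def2-TZVP//B3LYP-D3(BJ)/def2-SVP in the gas phase on the one-seven hydrogen shift to EZ-alkenes path, -1.9 kcal/mol, is lower than that on the one-five hydrogen shift to Z-alkene path, 1.5 kcal/mol.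

Finally, for the barriers once more, the barrier in electronic energy above the reactant at its lowest located minimum at B3LYP-D3(BJ)/def2-SVP in the gas phase on the one-seven hydrogen shift to EZ-alkenes path, 19.6 kcal/mol, is lower than that on the one-five hydrogen shift to Z-alkene path, 39.5 kcal/mol.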